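Look first at what sits on the reacting atoms in the drawing: `[CH2:6]=[S+:7][O-:4].O=C(C1CC1)[CH:3]=[CH2:1]>>O=C(C1CC1)[C@H:3]1[CH2:6][S:7][O:4][CH2:1]1`. The step drawn here, read from left to right, is a 1,3-dipolar cycloaddition of a sulfine (a thiocarbonyl oxide) to an alkene. The sulfine `[CH2:6]=[S+:7][O-:4]` has only hydrogens on its carbon: C6 is a bare methylene end, double-bonded to S7, which bears a positive formal charge and is joined to O4, which bears a negative one. The alkene `[CH2:1]=[CH:3]C(=O)C1CC1` is a vinyl ketone whose other arm is a cyclopropyl ring. Its C1 is a bare methylene end, and C3 carries one hydrogen and the carbonyl carbon. The product `O=C(C1CC1)[C@@H:3]1[CH2:1][O:4][S:7][CH2:6]1` is a saturated five-membered ring with sulfur and oxygen side by side, and the cyclopropyl ketone group hangs on it at C3. Two bonds form, C6-C3 and O4-C1, and the ring runs C3, C6, S7, O4, C1 and back to C3. C6-S7 drops to a single bond, and C3-C1 drops to a single bond. S7 and O4 carry no formal charge on the product side. C3 now holds four different groups and is drawn as a defined stereocentre.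

One set of geometries, optimised at B3LYP-D3(BJ)/def2-SVP, serves both levels; all energies are electronic energies in the gas phase; reaction energies are differences between the separate, relaxed molecules of the two sides. This step's reaction energy is -36.9 kcal/mol at B3LYP/def2-SVP and -44.0 kcal/mol at B3LYP-D3(BJ)/def2-SVP; that is a shift of -7.1 kcal/mol. Over 512 counted steps of this class, shifts run from -11.6 kcal/mol to -7.4 kcal/mol in eight cases of ten, with a median of -9.6 kcal/mol; this step is among those counted and lies over that span. For a further step of this class, the class's rule gives that step's reaction energy at B3LYP-D3(BJ)/def2-SVP as the one at B3LYP/def2-SVP less 9.6 kcal/mol; 2.2 kcal/mol is the margin (how far that span reaches from its median); that margin is on the change of level alone. Worked on this step, -36.9 kcal/mol less 9.6 kcal/mol makes -46.5 kcal/mol; at B3LYP-D3(BJ)/def2-SVP the calculation gives -44.0 kcal/mol; the difference, 2.5 kcal/mol, is outside the margin. Oxidised sulfur needs a larger basis than def2-SVP. On the same geometries the more reliable ωB97M-V/def2-TZVP gives this step a reaction energy of -35.2 kcal/mol.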